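How high is the barrier of `O=C[C@H:1]1[CH2:3][CH:4]=[N:6]1>>O=C/[CH:1]=[N:6]\[CH:4]=[CH2:3]`, and how far does that number differ from level to level?

Let us begin with the bonds, taking them straight from the two structures. C3-C1 breaks. N6-C1 rises to a double bond, C3-C4 rises to a double bond, and C4-N6 drops to a single bond. Every pair of atoms joined in the product is already joined in the reactant, and no bond forms between atoms that were apart. The reactant has a four-membered ring of C1, C3, C4 and N6, with the formyl group on C1. The product is an open chain running C3, C4, N6, C1, and the formyl group still stands on C1. The step drawn here, read from left to right, is a four-electron ring opening of a 1-azetine.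

The saddle point of this step and the minima on both sides were optimised at B3LYP-D3(BJ)/def2-SVP, in the gas phase. Every other level here is a single point on those same geometries: the structures stay as they are, and each level supplies its own energy on them. That leaves three open questions. What does going to each of the other levels do to the barrier? What are the barriers themselves? And what reaction energy does each level give? One convention comes ahead of any energy: what follows is electronic energy at B3LYP-D3(BJ)/def2-SVP in the gas phase wherever nothing else is named, with each barrier counted from the reactant at its lowest located minimum.

Start with the shifts, and with the level that differs from the geometry's own in both name and basis set: set against B3LYP-D3(BJ)/def2-SVP, B3LYP/6-31G(d)//B3LYP-D3(BJ)/def2-SVP moves the barrier, counted from the reactant at its lowest located minimum, by 0.4 kcal/mol, which counts as about the same, both in electronic energy in the gas phase. The next level carries the basis set of the geometry's own level: set against B3LYP-D3(BJ)/def2-SVP, B3LYP/def2-SVP//B3LYP-D3(BJ)/def2-SVP moves the barrier, counted from the reactant at its lowest located minimum, by 0.5 kcal/mol, which counts as about the same, both in electronic energy in the gas phase. Two levels with another functional remain, and the one on that same basis set comes next: set against B3LYP-D3(BJ)/def2-SVP, ωB97X-D/def2-SVP//B3LYP-D3(BJ)/def2-SVP raises the barrier, counted from the reactant at its lowest located minimum, by 5.7 kcal/mol, both in electronic energy in the gas phase. The last one carries another basis set as well: set against B3LYP-D3(BJ)/def2-SVP, ωB97X-D/def2-TZVP//B3LYP-D3(BJ)/def2-SVP raises the barrier, counted from the reactant at its lowest located minimum, by 4.3 kcal/mol, both in electronic energy in the gas phase.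

Now the barriers themselves, in the same order, beginning at the geometry's own level. The calculation starts from a barrier of 26.1 kcal/mol in electronic energy above the reactant at its lowest located minimum at B3LYP-D3(BJ)/def2-SVP in the gas phase. Next stands a barrier of 26.5 kcal/mol in electronic energy above the reactant at its lowest located minimum at B3LYP/6-31G(d)//B3LYP-D3(BJ)/def2-SVP in the gas phase. The following single point comes out at a barrier of 26.6 kcal/mol in electronic energy above the reactant at its lowest located minimum at B3LYP/def2-SVP//B3LYP-D3(BJ)/def2-SVP in the gas phase. With the other functional, the calculation finds a barrier of 31.8 kcal/mol in electronic energy above the reactant at its lowest located minimum at ωB97X-D/def2-SVP//B3LYP-D3(BJ)/def2-SVP in the gas phase. The final level yields a barrier of 30.4 kcal/mol in electronic energy above the reactant at its lowest located minimum at ωB97X-D/def2-TZVP//B3LYP-D3(BJ)/def2-SVP in the gas phase.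

What about the two ends of the step, the reactant and the open-chain product? The geometry's own level has a reaction energy of -6.5 kcal/mol in electronic energy between the separate, relaxed molecules of the two sides at B3LYP-D3(BJ)/def2-SVP in the gas phase. Next comes a reaction energy of -5.9 kcal/mol in electronic energy between the separate, relaxed molecules of the two sides at B3LYP/6-31G(d)//B3LYP-D3(BJ)/def2-SVP in the gas phase. The following single point gives a reaction energy of -6.9 kcal/mol in electronic energy between the separate, relaxed molecules of the two sides at B3LYP/def2-SVP//B3LYP-D3(BJ)/def2-SVP in the gas phase. With the other functional there is a reaction energy of 0.3 kcal/mol in electronic energy between the separate, relaxed molecules of the two sides at ωB97X-D/def2-SVP//B3LYP-D3(BJ)/def2-SVP in the gas phase. The final level closes the series with a reaction energy of -0.7 kcal/mol in electronic energy between the separate, relaxed molecules of the two sides at ωB97X-D/def2-TZVP//B3LYP-D3(BJ)/def2-SVP in the gas phase.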